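`C[S@@:6](=[O:1])[CH2:2][CH2:9]c1ccc(C#N)cc1`

You have one bond to make, H9-O1, and two to break, H9-C9 and C2-S6, in `C[S@@:6](=[O:1])[CH2:2][CH2:9]c1ccc(C#N)cc1>>C[S:6][OH:1].N#Cc1ccc([CH:9]=[CH2:2])cc1`. As drawn, from left to right, this step is a sulfoxide syn elimination. What stands on the left? A single molecule, a sulfoxide, with S6 as a stereocentre as drawn: it carries a methyl group, the oxygen O1 and the methylene carbon C2. C2 is joined to C9, and C9 holds H9 and a benzene ring with a cyano group para to C9. And on the right? Two molecules. One is a sulfenic acid: S6 has its methyl group and O1, and O1 bears the former H9. You see the sulfur-oxygen link drawn double on the left and single here. Where does H9 go? It passes from C9 to O1. The other product is an alkene: with S6 gone from C2, C9-C2 rises to a double bond, and C2 is the terminal methylene of a vinyl group on the ring. All barriers rest on electronic energies from B3LYP-D3(BJ)/def2-SVP; as its zero a barrier has the reactant at its lowest located minimum; nothing was optimised in a solvent model: the gas-phase geometries are kept, and the energy in such a model is computed on them as they are. For this step a barrier of 24.1 kcal/mol in a conductor-like polarizable continuum model of acetonitrile stands beside one of 23.3 kcal/mol in the SMD (solvation model based on density) continuum model of acetonitrile, and the shift is -0.8 kcal/mol. With 96 steps of this class counted, a median shift of -0.8 kcal/mol is found, and a span of -1.0 kcal/mol to -0.4 kcal/mol for eight of ten; this step, itself counted, lies within that span. Where a further step of this class comes in, the barrier in the conductor-like model of acetonitrile less 0.8 kcal/mol serves as the estimate of the one in the SMD model of acetonitrile, the margin being 0.4 kcal/mol, the farthest that the span runs from its median; the margin is as wide as the shift scatters in the class and says nothing of a model's accuracy. Put to this step, the rule gives 24.1 kcal/mol less 0.8 kcal/mol, or 23.3 kcal/mol: to the tenth the barrier computed in the SMD model of acetonitrile; with nothing taken off the gap would be 0.8 kcal/mol. On the same geometries the more reliable ωB97M-V/def2-TZVP puts this step's gas-phase barrier 10.5 kcal/mol higher than B3LYP-D3(BJ)/def2-SVP does.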